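Which bonds change when this amine borane meets this imine, and how much does the barrier depend on the way it is computed?

Start with the groups on the reacting atoms, which you can read straight off the drawing: `Fc1ccc([NH2+:8][BH3-:3])cc1.C/[CH:5]=[N:7]/C>>Fc1ccc([NH:8][BH2:3])cc1.C[CH2:5][NH:7]C`. The step drawn here, read from left to right, is a transfer of two hydrogens from an amine borane to an imine.

Take the amine borane. N8 carries a six-membered benzene ring, with a fluorine in the para position, and it also carries the boron B3 and two hydrogens, one of them the named H8. B3 carries three hydrogens, one of them the named H3. As drawn, N8 bears a formal positive charge and B3 a formal negative charge, so the molecule is neutral overall.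

Now take the imine, which has no formal charges. C5 and N7 are joined by a double bond. C5 carries a methyl group and one hydrogen, and N7 carries a methyl group and no hydrogen.

Follow H8 next. The bond H8-N8 breaks, and the bond H8-N7 forms. H3 makes the matching journey from boron to carbon: B3-H3 breaks, and H3-C5 forms. In the same step, C5-N7 drops to a single bond. The fluorine, the ring and both methyl groups take part in none of these changes as drawn.

What is new in the products? N7 now bears the former H8 and C5 bears the former H3, which gives a neutral amine. On the other side, N8 and B3 stay bonded, now with no formal charges, and they keep one hydrogen and two hydrogens respectively.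

Counted from the separated molecules: electronic energies, gas phase, geometries from B3LYP-D3(BJ)/def2-SVP throughout. 9.5 kcal/mol at M06-2X/def2-TZVP, 9.9 kcal/mol at ωB97M-V/def2-TZVP: this step's barrier moves by +0.4 kcal/mol between the two. Eight of ten of the 52 steps of its class computed alike show a move between +0.8 kcal/mol and +2.1 kcal/mol, with a median of +1.5 kcal/mol: this step lies under the lower end of that span. In eight of ten or more of these steps the class's median, added to the barrier at M06-2X/def2-TZVP, gave the barrier at ωB97M-V/def2-TZVP to within 0.7 kcal/mol: on a next step of the class computed alike allow for that much. For this step the sum is 11.0 kcal/mol and the barrier at ωB97M-V/def2-TZVP 9.9 kcal/mol: 1.1 kcal/mol apart, outside the allowance; taken as it is, the barrier at M06-2X/def2-TZVP misses that at ωB97M-V/def2-TZVP by 0.4 kcal/mol; this step is one of the 52 steps counted.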